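Start with the bonds to be made and broken in `C[CH:7]([N:5]=[O:6])[C:1](=O)O>>C/[CH:7]=[N+:5](\[O-:6])[C:1](=O)O`: C1-N5 has to form and C7-C1 has to break. The steps classed with this one are steps that start from one molecule, taken from a public data set and computed anew; they share one pattern of bonds with it: a carbon-nitrogen bond forms, a carbon-carbon bond breaks, a carbon-nitrogen single bond becomes a double bond and a nitrogen-oxygen double bond becomes a single bond. For the class it counts which bonds change and which of them share an atom, nothing else in the molecule; no member has more than 9 non-hydrogen atoms.

What are you looking at on the left? It is a small carboxylic acid whose alpha carbon, C7, carries four different things: a methyl group, one hydrogen, the acid carbon C1 and the nitrogen N5. N5 is the nitrogen of a nitroso group: it has two neighbours, C7 and O6, a double bond to O6, and no formal charge. C1 bears a carbonyl oxygen and a hydroxyl group. What do those two bond changes do to the molecule? The carboxylic acid group changes its point of attachment, from carbon C7 to nitrogen N5. And the other two bonds? N5-O6 drops to a single bond and C7-N5 rises to a double bond. What do you get on the right? You get a nitrone: N5 now bears the acid group, a formal positive charge and a double bond to C7, while O6 bears a formal negative charge. At the saddle point, three of the four labelled atoms form a ring, and the other labelled atom lies outside it.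

On geometries from B3LYP-D3(BJ)/def2-SVP throughout: electronic energies in the gas phase, with barriers from the minimum at the reactant end of the path. 40.9 kcal/mol at B3LYP-D3(BJ)/def2-SVP, 43.5 kcal/mol at ωB97M-V/def2-TZVP: this step's barrier moves by +2.6 kcal/mol between the two. Eight of ten of the 33 steps of its class computed alike show a move between +2.6 kcal/mol and +5.7 kcal/mol, with a median of +4.0 kcal/mol: this step lies at the lower edge of that span. The rule to carry over to a next step of this class computed alike: barrier at B3LYP-D3(BJ)/def2-SVP plus the class's median gives the barrier at ωB97M-V/def2-TZVP, within 1.7 kcal/mol for eight of ten or more of the steps counted. Left as it stands, this step's 40.9 kcal/mol at B3LYP-D3(BJ)/def2-SVP lies 2.6 kcal/mol from its barrier at ωB97M-V/def2-TZVP; the class's median added gives a sum of 44.9 kcal/mol, 1.4 kcal/mol away: within the allowance. The 33 steps counted include this step.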